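Question: for the hydrogen shift `[H]/N=C(\[N:9]=[CH2:3])[NH:8]O>>[H]/N=C([NH:9][CH2-:3])/[N:8]=[O+]\[H]`, how high is the barrier, and how does the number differ between the levels applied to the saddle point?

Answer. Start with the groups around the reacting atoms in `[H]/N=C(\[N:9]=[CH2:3])[NH:8]O`. N8 carries the hydrogen H8 and a hydroxyl group, and it is bonded to the central carbon. That same carbon holds an imine nitrogen with its own hydrogen, and it holds N9. N9 has no hydrogen in the reactant and is joined by a double bond to the terminal methylene carbon C3. N8 and N9 are thus both attached to one carbon atom, and H8 has to pass from one nitrogen to the other. In this step N8-H8 breaks and N9-H8 forms. As drawn, C3-N9 drops to a single bond. The product `[H]/N=C([NH:9][CH2-:3])/[N:8]=[O+]\[H]` is drawn with a negative formal charge on C3 and a positive formal charge on the oxygen, which is now doubly bonded to N8 and keeps its hydrogen. The molecule as a whole stays neutral.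

Two things remain open. How much energy does the transfer of H8 cost, and where does the product lie relative to the reactant? To fix the convention, energies are given in electronic energy at B3LYP-D3(BJ)/def2-SVP in the gas phase, unless something else is named, and a barrier is counted from the minimum at the reactant end of the path. The saddle point and the minima on both sides were optimised at B3LYP-D3(BJ)/def2-SVP; every other level is a single point on those geometries.

For the height of the saddle point, on the geometries optimised at B3LYP-D3(BJ)/def2-SVP, the saddle point's and those of the minima on both sides, the barrier in electronic energy above the minimum at the reactant end of the path in the gas phase comes to 43.9 kcal/mol at B3LYP-D3(BJ)/def2-SVP, 43.7 kcal/mol at B3LYP/def2-SVP and 48.8 kcal/mol at ωB97M-V/def2-TZVP. The position of the product comes out as a reaction energy of 25.2 kcal/mol in electronic energy between the minima at the two ends of the path at B3LYP-D3(BJ)/def2-SVP in the gas phase.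

What does the dispersion term contribute? Here, at B3LYP-D3(BJ)/def2-SVP, in electronic energy, the D3(BJ) dispersion term moves the barrier, counted from the minimum at the reactant end of the path, by 0.2 kcal/mol, which counts as about the same. The product end is then found with a reaction energy of 25.2 kcal/mol in electronic energy between the minima at the two ends of the path at B3LYP/def2-SVP//B3LYP-D3(BJ)/def2-SVP in the gas phase.

What does the remaining level change? The comparison is this: going from B3LYP-D3(BJ)/def2-SVP to ωB97M-V/def2-TZVP//B3LYP-D3(BJ)/def2-SVP, in electronic energy in the gas phase, raises the barrier, counted from the minimum at the reactant end of the path, by 4.8 kcal/mol. For the two ends of the path the single points yield a reaction energy of 32.5 kcal/mol in electronic energy between the minima at the two ends of the path at ωB97M-V/def2-TZVP//B3LYP-D3(BJ)/def2-SVP in the gas phase.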